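How do I read this step from one side to the other, atom by atom: `O=C/[CH:7]=[CH:10]/C(F)(F)F.C[C:2](=[O:9])[O:8][OH:6]>>O=C[C@@H:7]1[C@@H:10](C(F)(F)F)[O:6]1.C[C:2]([OH:9])=[O:8]`?

Start at the reacting carbons of `O=C/[CH:7]=[CH:10]/C(F)(F)F`, the two ends of the double bond C7-C10. An aldehyde group sits on C7, and a trifluoromethyl group sits on C10. The partner, `C[C:2](=[O:9])[O:8][OH:6]`, is peracetic acid. Its carbonyl carbon C2 carries O9 as the doubly bonded oxygen and O8 as the singly bonded one; O8 is joined to O6, and O6 bears H6. As drawn, from left to right, this step is an epoxidation of an alkene by a peracid (the Prilezhaev reaction).

Now take the changes one atom at a time. O6 is the atom that changes partners. The bonds O6-O8 and O6-H6 break, and C7-O6 and C10-O6 are new bonds. C7-C10 drops to a single bond. The first product, `O=C[C@H:7]1[O:6][C@@H:10]1C(F)(F)F`, is an epoxide, with a three-membered ring of two carbons and one oxygen. Turn next to the atoms of the acid. H6 ends up on O9, where the new bond H6-O9 forms. C2-O9 drops to a single bond, and O8-C2 rises to a double bond. The second product, `C[C:2](=[O:8])[OH:9]`, is acetic acid, with O9 as its hydroxyl oxygen and O8 as its carbonyl oxygen.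

Both reaction energies are differences between the separate, relaxed molecules of the two sides, product side less reactant side; the class is one in which two molecules become two others; energies, geometries and harmonic frequencies alike come from B3LYP-D3(BJ)/def2-SVP, gas phase; free energies are for ideal gases at 298.15 K, each species at 1 atm. The correction of this step is +1.5 kcal/mol: its reaction energy is -44.5 kcal/mol in electronic energy and -43.0 kcal/mol in free energy. By itself the entropy term is +0.7 kcal/mol: no molecule is gained or lost, so little free motion is traded for vibration or back; the rest of the correction, +0.8 kcal/mol, is zero-point energy and thermal enthalpy. Over all 2,071 computed steps in which two molecules become two others, whatever their class, none larger than 23 non-hydrogen atoms, the corrections have their median at +1.9 kcal/mol; +0.1 kcal/mol to +3.7 kcal/mol holds four in five; a step of an unknown class can go by this: add 1.9 kcal/mol to its electronic reaction energy, give or take 1.8 kcal/mol. A step run backwards has the opposite correction, though, so that estimate holds only for steps like those counted. Narrowed to this class (503 counted steps) the median correction is +1.9 kcal/mol and four in five fall between +1.4 kcal/mol and +2.4 kcal/mol; the step told here stands inside that range. For a further step of the class: add 1.9 kcal/mol to its electronic reaction energy to obtain the one in free energy; margin 0.5 kcal/mol, that range's farthest reach from its median; it is the correction's spread that the margin measures: how accurate the reaction energy is at this level is another matter. For this step the count of molecules alone leads to -42.6 kcal/mol, the calculation to -43.0 kcal/mol: a gap of 0.4 kcal/mol, inside the count's margin of 1.8 kcal/mol. By the class's rule the estimate is -44.5 kcal/mol plus 1.9 kcal/mol, or -42.6 kcal/mol: a gap of 0.4 kcal/mol to the computed -43.0 kcal/mol, inside that rule's margin of 0.5 kcal/mol; the two estimates are equally close.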